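`N#CC[N:8]=[N+:6]=[N-:3].C[C:7]#[C:2]c1cc(F)cc(F)c1`

The bonds we have to make are N8-C7 and N3-C2, and the board carries them in the whole step: `N#CC[N:8]=[N+:6]=[N-:3].C[C:7]#[C:2]c1cc(F)cc(F)c1>>C[c:7]1[n:8](CC#N)[n:6][n:3][c:2]1-c1cc(F)cc(F)c1`. N8 bears the cyanomethyl group and sits at one end of the three-nitrogen chain, N3 sits at the other, and N6 stands between them. C7 bears the methyl group, C2 bears the difluorophenyl ring, and the two start out joined by a triple bond. The drawing marks no bond as broken outright. The product carries a five-membered ring. The step drawn here, read from left to right, is a 1,3-dipolar cycloaddition of an azide to an alkyne.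

We locate the saddle point and the minima on both sides at B3LYP-D3(BJ)/def2-SVP, in gas phase. Every other level on our list is a single point on those structures. That leaves us with two open questions. How high is this saddle point above the complex? And how far does that number differ from one level to the next? Unless something else is named, an energy here is an electronic energy at B3LYP-D3(BJ)/def2-SVP in the gas phase and a barrier is counted from the complex of the two partners.

We take the shifts before the barriers themselves, one level at a time, always starting from the level of the geometry. We begin with the three levels that differ from it in basis set, in the dispersion term, or in both. For the first of them, set against B3LYP-D3(BJ)/def2-SVP, B3LYP/6-31G(d)//B3LYP-D3(BJ)/def2-SVP moves the barrier, counted from the complex of the two partners, by 0.3 kcal/mol: the two values count as about the same; both barriers are in electronic energy in the gas phase. Staying with the same list, set against B3LYP-D3(BJ)/def2-SVP, B3LYP/def2-SVP//B3LYP-D3(BJ)/def2-SVP moves the barrier, counted from the complex of the two partners, by 0.9 kcal/mol: the two values count as about the same; both barriers are in electronic energy in the gas phase. For the third, set against B3LYP-D3(BJ)/def2-SVP, B3LYP-D3(BJ)/6-31G(d)//B3LYP-D3(BJ)/def2-SVP lowers the barrier, counted from the complex of the two partners, by 1.2 kcal/mol; both barriers are in electronic energy in the gas phase. Two levels remain, each with a functional of another name. Taking the one on the same basis set, set against B3LYP-D3(BJ)/def2-SVP, PBE0-D3(BJ)/def2-SVP//B3LYP-D3(BJ)/def2-SVP moves the barrier, counted from the complex of the two partners, by 0.2 kcal/mol: the two values count as about the same; both barriers are in electronic energy in the gas phase. Taking the last, set against B3LYP-D3(BJ)/def2-SVP, ωB97X-D/6-311+G(d,p)//B3LYP-D3(BJ)/def2-SVP raises the barrier, counted from the complex of the two partners, by 4.1 kcal/mol; both barriers are in electronic energy in the gas phase.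

With the shifts on the board, we write out the barriers themselves in the same sequence. Level after level on the same structures (the saddle point and the minima on both sides, from B3LYP-D3(BJ)/def2-SVP), the barrier in electronic energy above the complex of the two partners in the gas phase reads 22.0 kcal/mol at B3LYP-D3(BJ)/def2-SVP, 21.7 kcal/mol at B3LYP/6-31G(d), 22.9 kcal/mol at B3LYP/def2-SVP, 20.8 kcal/mol at B3LYP-D3(BJ)/6-31G(d), 21.8 kcal/mol at PBE0-D3(BJ)/def2-SVP and 26.1 kcal/mol at ωB97X-D/6-311+G(d,p).

Now the reaction energies, in the same sequence of levels. The step carries a -65.9 kcal/mol reaction energy between the minima at the two ends of the path, in electronic energy at B3LYP-D3(BJ)/def2-SVP in the gas phase. Beside it we write a -65.0 kcal/mol reaction energy between the minima at the two ends of the path, in electronic energy at B3LYP/6-31G(d)//B3LYP-D3(BJ)/def2-SVP in the gas phase. Then comes a -64.1 kcal/mol reaction energy between the minima at the two ends of the path, in electronic energy at B3LYP/def2-SVP//B3LYP-D3(BJ)/def2-SVP in the gas phase. Next stands a -66.8 kcal/mol reaction energy between the minima at the two ends of the path, in electronic energy at B3LYP-D3(BJ)/6-31G(d)//B3LYP-D3(BJ)/def2-SVP in the gas phase. The board also takes a -75.5 kcal/mol reaction energy between the minima at the two ends of the path, in electronic energy at PBE0-D3(BJ)/def2-SVP//B3LYP-D3(BJ)/def2-SVP in the gas phase. Our list closes with a -68.5 kcal/mol reaction energy between the minima at the two ends of the path, in electronic energy at ωB97X-D/6-311+G(d,p)//B3LYP-D3(BJ)/def2-SVP in the gas phase.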